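Which bonds change in this molecule, and how high is the barrier of the step?

Let us read the groups at the reacting atoms straight off the drawing: `C[N@@+:9](c1cccc(C#N)c1)([CH2:1][C:7]#[CH:5])[O-:8]>>C[N:9](c1cccc(C#N)c1)[O:8][CH:5]=[C:7]=[CH2:1]`.

The step drawn here, read from left to right, is a [2,3] shift of propargylamine N-oxides to O-allenyl hydroxylamines.

In the reactant, N9 carries a formal positive charge and four groups: a methyl group, a benzene ring with a cyano group meta to the nitrogen, the oxygen O8 with a formal negative charge, and the methylene carbon C1. C1 is bonded to C7, and C7 is joined by a triple bond to C5, the terminal alkyne carbon, which bears one hydrogen. The bond C5-O8 forms, and C1-N9 breaks. C7-C1, drawn single in the reactant, rises to a double bond. C5-C7 is a triple bond in the reactant and a double bond in the product. In the product, neither N9 nor O8 has a formal charge, and C5, C7 and C1 make up the allenyl unit on O8, with C1 as its methylene end.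

A barrier is counted from the reactant at its lowest located minimum; one level serves throughout, B3LYP-D3(BJ)/def2-SVP, and the energies are electronic; the structures are the gas-phase ones throughout, and a solvent model is laid on them in single-point calculations.

For this step a barrier of 12.6 kcal/mol in the gas phase stands beside one of 14.4 kcal/mol in a conductor-like polarizable continuum model of acetonitrile, and the shift is +1.8 kcal/mol.

With 36 steps of this class counted, the median shift of the barrier is +2.7 kcal/mol; eight of ten lie between +1.8 kcal/mol and +4.4 kcal/mol; this step belongs to those counted and lies at the lower edge of that span.

Where a further step of this class comes in, the class's rule gives that step's barrier in the conductor-like model of acetonitrile as the one in the gas phase plus 2.7 kcal/mol, the margin being 1.7 kcal/mol (so far does the span reach from its median); such a margin leaves the continuum model's own error aside; with 1.7 kcal/mol of margin on 2.7 kcal/mol, eight cases of ten share the sign of the shift, while its size runs from +1.8 kcal/mol to +4.4 kcal/mol: which way is settled, how far is not.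

On the present step 12.6 kcal/mol plus 2.7 kcal/mol comes out at 15.3 kcal/mol, beside 14.4 kcal/mol computed in the conductor-like model of acetonitrile, and that leaves 0.9 kcal/mol, inside the margin; had nothing been added, 1.8 kcal/mol would lie between the two. B3LYP-D3(BJ)/def2-SVP puts this step's gas-phase barrier too low: on the same geometries ωB97M-V/def2-TZVP gives 22.5 kcal/mol.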